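I begin with the groups on the drawing: `CC[C:2](=[CH2:7])[C:9](=[OH+])[C:3](C(F)(F)F)=[CH2:4]>>CC[C+:2]1[CH2:7][CH2:4][C:3](C(F)(F)F)=[C:9]1O`. C7 and C4 are methylene ends. C2 holds C7 and carries an ethyl group. C3 holds C4 and carries a trifluoromethyl group. C9 links C2 and C3 and bears the protonated oxygen, which holds the formal positive charge.

The step drawn here, read from left to right, is a Nazarov cyclisation.

Now the bonds. One bond forms, C7-C4, and none breaks. C7-C2 drops to a single bond. C3-C4 drops to a single bond too. C9-C3 rises to a double bond. The product holds a five-membered ring. Its formal positive charge stands on C2, and the oxygen is a hydroxyl group.

I have my questions. Do these changes run in one sweep or in pieces? How far has C7-C4 come at the transition state? Does charge gather on either methylene end? How high is the barrier? Where does the step end?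

I take the sweep. Along the path the bonds change in one stage.

Next, the new bond. The optimised structure has C7-C4 at 2.17 Å at the transition state. The path ends with C7-C4 at 1.53 Å at the product end of the path. I need one convention now: by bond order is meant the Wiberg bond order in the IAO basis, by charge the IAO charge, at B3LYP-D3(BJ)/def2-SVP. The new bond stands at a C7-C4 bond order of 0.40 at the transition state. C7-C4 has made 38% of its change in bond order. Along the chain I find a C7-C2 bond order of 1.45, a C3-C4 bond order of 1.43 and a C9-C3 bond order of 1.32. The transition state is early.

Now the two methylene ends. The reactant has C7 with a charge of -0.16 e at the reactant end of the path and C4 with a charge of -0.15 e. The saddle point has C7 with a charge of -0.19 e at the transition state and C4 with a charge of -0.16 e.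

How high is the climb? I fix the convention: energies are given in free energy (harmonic, 1 atm) at ωB97X-D/def2-TZVP//B3LYP-D3(BJ)/def2-SVP in the gas phase, unless something else is named, and a barrier is counted from the minimum at the reactant end of the path. The calculation finds a barrier in free energy (harmonic, 1 atm) above the minimum at the reactant end of the path at ωB97X-D/def2-TZVP//B3LYP-D3(BJ)/def2-SVP in the gas phase that comes to 14.5 kcal/mol.

Where does it end? The step closes with a reaction energy in free energy (harmonic, 1 atm) between the minima at the two ends of the path at ωB97X-D/def2-TZVP//B3LYP-D3(BJ)/def2-SVP in the gas phase that comes to -18.1 kcal/mol.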